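What happens to this six-membered ring when its two nitrogen atoms are lost, and how high is the barrier?

Begin with what the reacting atoms carry in `FC(F)(F)[C:8]1=[C:9](c2cccnc2)[CH2:6][N:4]=[N:7][CH2:1]1>>FC(F)(F)[C:8]([C:9](c1cccnc1)=[CH2:6])=[CH2:1].[N:4]#[N:7]`: C8 bears a trifluoromethyl group, C9 bears a pyridine ring, and C6 and C1 are methylene carbons.

The step drawn here, read from left to right, is a retro-Diels-Alder loss of dinitrogen from a 3,6-dihydropyridazine to a diene.

Now go around the ring of the reactant. It has six atoms: C8, C9, C6, N4, N7 and C1. C8 and C9 share the carbon-carbon double bond of the ring, and N4 and N7 share its nitrogen-nitrogen double bond. The two methylene carbons link these units: C6 joins C9 to N4, and C1 joins C8 to N7. Each methylene carbon carries two hydrogens and no other substituent. The pyridine ring is attached to C9 through a ring carbon, and one further ring carbon stands between that attachment point and the pyridine nitrogen. The trifluoromethyl group is attached to C8 through its own carbon, which carries three fluorine atoms. Neither of these groups has a bond that changes in this step.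

Two bonds break, and both join carbon to nitrogen. C6-N4 breaks. C1-N7 breaks. The ring is thereby cut at two places, and one molecule becomes two. N7-N4 rises to a triple bond, and N4 and N7 are now the two atoms of dinitrogen. In the organic product, an open-chain diene, C6-C9 rises to a double bond, C8-C1 rises to a double bond, and C9-C8 drops to a single bond. C6 and C1 are now terminal methylene ends.

B3LYP-D3(BJ)/def2-SVP, gas phase, for energies, geometries and harmonic frequencies alike; in this class one molecule passes through the saddle point, and both barriers count from the reactant at its lowest located minimum.

Vibrations keep half a quantum each even at absolute zero: the zero-point energy; its change on the way to the saddle point goes into the barrier.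

This reaction's barrier: 10.6 kcal/mol in electronic energy, 8.7 kcal/mol with zero-point energy; the correction is -1.9 kcal/mol.

Over 337 counted reactions of the class: a median of -1.8 kcal/mol, -2.0 kcal/mol to -1.6 kcal/mol for four in five.

Among these reactions a correction of -1.8 kcal/mol brought the electronic barrier to the one with zero-point energy, within a margin of 0.2 kcal/mol, in at least four cases in five.

What the median correction gives here, 8.8 kcal/mol, misses the computed 8.7 kcal/mol by 0.1 kcal/mol: inside the margin.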